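The forecaster reasoned from `C1(C)[C@@H](O)NC(N([C@@H]2O[C@@](CO)([C:3]#[CH:6])[C@@H](O)[C@@H]2O)C=1)=O.[N-:8]=[N+:7]=[N:9]C1CCCCC1>>O[C@@H]1[C@@]([c:3]2[cH:6][n:8][n:7][n:9]2C2CCCCC2)(CO)O[C@H]([C@H]1O)N1C=C(C)[C@H](NC1=O)O` that most of the barrier would come from distortion. The azide would have to bend away from linearity, and the alkyne would have to bend at both carbons. Only then should orbital overlap begin to pay anything back.

Read left to right, the step is a cycloaddition of an azide to a terminal alkyne that gives the 1,5-triazole.

What can be read off the drawing? C3 is the alkyne carbon joined to the ring carbon that also bears the hydroxymethyl group, and C6 is the terminal alkyne carbon. N9 carries the cyclohexyl ring, and N8 is the terminal azide nitrogen. The bonds C6-N8 and C3-N9 form.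

How high should the barrier be? The forecaster judged neither partner to be activated. The alkyl azide should act as a plain dipole, and the oxygenated quaternary carbon on C3 should lower the alkyne's acceptor orbital only a little. The forecaster reasoned that the barrier would be close to that of simple alkyl azides with unactivated alkynes, or slightly above it. The cyclohexyl ring on N9 would be pushed toward the quaternary carbon on C3, and that should cost energy. The forecaster expected hydroxyl contacts to the azide to be partly lost at the saddle point, and that would add to the barrier too.

What should the forming bonds look like at the transition state? The forecaster pictured C6-N8 as the shorter of the two, at the open terminal carbon. C3-N9 should be longer because the cyclohexyl ring and the quaternary carbon would meet there.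

Now the energies. The source of the geometries and energies is the neural network potential OrbMol v2. The potential was trained to match ωB97M-V/def2-TZVPD. Energies and geometries both carry a correction from a small network taught on like steps at the potential's target DFT level. The zero is the partners' complex, with gas-phase electronic energy.

What is the energy balance of the step? The computation returns an energy change of -65.1 kcal/mol from start to end of the path.

And how high is the barrier? The step has to clear a 25.6 kcal/mol barrier. The blind guess of 25.0 kcal/mol for the barrier came out 0.6 kcal/mol too low. The barrier starts from a single conformer and arrangement of the partners, and a lower one may exist.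

Wiberg bond orders and charges are from GFN2-xTB.

What has become of the reacting bonds at the saddle point? The two forming bonds carry a bond order of 0.33 for C6-N8 in the transition state and a bond order of 0.24 for C3-N9. The alkyne bond shows a bond order of 2.55 for C6-C3. The two nitrogen-nitrogen bonds of the azide show a bond order of 1.47 for N9-N7 and a bond order of 2.05 for N7-N8.

What lengths do the new bonds have in the closed triazole ring? The optimised ring has C6-N8 at 1.35 Å at the end of the path and C3-N9 at 1.36 Å at the end of the path.

And how long are they at the saddle point? The terminal carbon's bond comes first here, and the structure has C6-N8 measuring 2.04 Å in the transition structure. The guess of 2.08 Å for C6-N8 was 0.04 Å too long.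

The remaining bond joins the two substituted centres, and the computed structure has C3-N9 at 2.21 Å in the transition state. The forecast of 2.23 Å for C3-N9 ended up 0.02 Å too long. Not drawn is a hydrogen bond at the start and at the saddle point, from a hydroxyl hydrogen of the substrate to N9.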